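Two bonds concern us at this board in `C1C(CCN(C1)C1CCN(CC1)S(c1c[n:1]cc(Br)c1)(=O)=O)C.[CH3:9][Cl:7]>>C1(N2CCC(CC2)C)CCN(S(=O)(c2c[n+:1](cc(c2)Br)[CH3:9])=O)CC1.[Cl-:7]`: N1-C9 forms and C9-Cl7 breaks. In the reactants N1 is the ring nitrogen of a six-membered heteroarene that also bears a bromine and a sulfonyl group, and C9 is the methyl carbon bonded to Cl7. The two other nitrogens of the substrate, one in each saturated ring, keep their bonds. In the products N1 bears the methyl group and a formal positive charge, and Cl7 stands alone as chloride with a formal negative charge. The drawing shows a displacement of halide from an alkyl halide by the ring nitrogen of a pyridine-type ring.

How high is the saddle point of this step? Is that one number or several? What happens to it when we change the kind of energy, and what when we move the zero?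

We fix our terms here: numbers mean gas-phase electronic energy, counted from the separated molecules, unless noted. A neural network potential named OrbMol v2 supplied both energies and geometries. The saddle point of our step carries a barrier of 33.8 kcal/mol in electronic energy above the separate molecules. The path was followed from a single starting conformer.

Let us now go from the bare electronic energy to free energy. By low modes after Grimme we mean that each vibration's entropy lies between that of a harmonic oscillator and that of a free rotor, the softer vibration standing closer to the rotor, while zero-point energy and enthalpy stay harmonic. On the scale of free energy (low modes after Grimme, at 298 K and 1 atm), the barrier from the separated molecules stands 12.1 kcal/mol above its value in electronic energy. On the board we write a barrier of 45.9 kcal/mol in free energy above the separated molecules.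

With two partners, which zero do we take: the separated molecules, or the pair that they form? The electronic barrier is 5.1 kcal/mol higher from the complex of the two partners than from the isolated molecules. For the same saddle point we write a barrier of 38.9 kcal/mol in electronic energy above the two partners' complex. Beside it, for free energy, we write a barrier of 40.1 kcal/mol in free energy above the complex of the two partners. The potential was fitted to ωB97M-V/def2-TZVPD.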